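Start with what is drawn. `C=CC[N+:4](=[CH2:2])[O-:7]` is a nitrone: C2 carries two hydrogens and is double-bonded to N4, and N4 carries an allyl group and O7. N4 is drawn with a positive charge and O7 with a negative one. Its partner `[CH:6]#[C:5]CC` is a terminal alkyne, with a hydrogen on C6 and an ethyl group on C5. The allyl double bond sits on the side and takes no part. C2 and O7 are the two ends that must bond to the alkyne, and the alkyne can be turned two ways.

Turned one way, C2-C6 and O7-C5 form and the product is `C=CC[N:4]1[CH2:2][CH:6]=[C:5](CC)[O:7]1`. Its ring runs N4, C2, C6, C5, O7, with the ethyl group on the ring carbon next to oxygen. This is the substituted carbon at oxygen path. Turned the other way, C2-C5 and O7-C6 form and the product is `C=CC[N:4]1[CH2:2][C:5](CC)=[CH:6][O:7]1`. Its ring runs N4, C2, C5, C6, O7, with the ethyl group on the ring carbon next to C2. This is the substituted carbon at carbon path. Either way C2-N4 drops to a single bond, C5-C6 drops from a triple to a double bond, and a five-membered ring closes.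

The forecaster reasoned that C2 would be the electron-poor end and O7 the electron-rich end. It reasoned that the ethyl group would push density toward C6. That should make C2 and C6 the strongest contact, with C5 next to oxygen. The forecaster thought that pairing C2 with the bare terminal carbon would keep the ethyl group clear of the allyl chain. The forecaster expected that the path forming C2-C6 and O7-C5 would have the lower barrier, and it guessed a figure for the gap.

Energies are given in electronic energy at ωB97M-V/def2-TZVP//B3LYP-D3(BJ)/def2-SVP in the gas phase, unless something else is named, and a barrier is counted from the separated molecules. The blind forecast that the substituted carbon at oxygen path would have the lower barrier holds: the barrier in electronic energy above the separated molecules at ωB97M-V/def2-TZVP//B3LYP-D3(BJ)/def2-SVP in the gas phase on the substituted carbon at oxygen path, 11.8 kcal/mol, is lower than that on the substituted carbon at carbon path, 14.2 kcal/mol. On the size of the gap, the blind forecast of 2.0 kcal/mol for the gap by which the substituted carbon at oxygen path would lie below the other, both barriers taken in electronic energy above the separated molecules at ωB97M-V/def2-TZVP//B3LYP-D3(BJ)/def2-SVP in the gas phase, came out 0.4 kcal/mol too small, which counts as a hit.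

Now to the transition states themselves. At each one the reacting atoms form a ring of five atoms. The optimised structure with the ethyl-bearing carbon facing oxygen has 2.19 Å for C2-C6 and 2.19 Å for O7-C5 at the transition state of the substituted carbon at oxygen path. Its rival has 2.19 Å for C2-C5 and 2.14 Å for O7-C6 at the transition state of the substituted carbon at carbon path. To judge how far the bonds have come at these two points, by bond order is meant the Wiberg bond order in the IAO basis, at B3LYP-D3(BJ)/def2-SVP. The transition state is early in both paths, and the two paths are about the same in the mean share of their change in bond order that the two forming bonds have made and the synchronicity, all at the transition state.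

Setting the two barriers side by side, the barrier in electronic energy above the separated molecules at ωB97M-V/def2-TZVP//B3LYP-D3(BJ)/def2-SVP in the gas phase of the substituted carbon at oxygen path lies 2.4 kcal/mol below that of the substituted carbon at carbon path. The substituted carbon at oxygen path is favoured over the substituted carbon at carbon path, of the paths computed. Turning to the two ring products, the reaction energy in electronic energy between the separate, relaxed molecules of the two sides at ωB97M-V/def2-TZVP//B3LYP-D3(BJ)/def2-SVP in the gas phase on the substituted carbon at oxygen path, -52.4 kcal/mol, is lower than that on the substituted carbon at carbon path, -49.6 kcal/mol. The same pair of transition states can also be read at the level used for the geometries, where the barrier in electronic energy above the separated molecules at B3LYP-D3(BJ)/def2-SVP in the gas phase on the substituted carbon at carbon path, 9.4 kcal/mol, is higher than that on the substituted carbon at oxygen path, 7.1 kcal/mol.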